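`C[C:3](C)=[CH2:7].C[C:8](=[O:9])[O:1][OH:5]>>C[C:3]1(C)[CH2:7][O:5]1.C[C:8]([OH:9])=[O:1]`

`CS(=O)(=O)[C:3](C)=[CH2:7].C[C:8](=[O:9])[O:1][OH:5]>>CS(=O)(=O)[C@:3]1(C)[CH2:7][O:5]1.C[C:8]([OH:9])=[O:1]`

The two reactions drawn here belong to one class: read from left to right, each is an epoxidation of an alkene by a peracid (the Prilezhaev reaction).

Same in the methyl member and the methylsulfonyl member: the oxidant, peracetic acid, and the full set of bond changes. In the peracid, C8 is the carbonyl carbon and O9 its carbonyl oxygen; O1 is the peroxide oxygen bonded to C8, and O5 is the outer peroxide oxygen, carrying H5. Each alkene has the C7-C3 double bond, with C7 a bare methylene end and C3 the substituted carbon. Three bonds form: C7-O5, C3-O5 and H5-O9. Two break: O5-H5 and O5-O1. Along the way C7-C3 drops to a single bond, O1-C8 rises to a double bond and C8-O9 drops to a single bond.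

The one change is on C3. In the methyl member the alkene is isobutene, with two methyl groups on C3. In the methylsulfonyl member one of these is replaced by a methylsulfonyl group, bonded to C3 through sulfur. The varied group therefore stands directly on an atom that gains a bond to O5, and next to C7.

Each alkene ends up as an epoxide, a three-membered ring of two carbons and one oxygen, with the varied group still on its ring carbon. The peracid ends up as acetic acid in both.

The geometries come from B3LYP-D3(BJ)/def2-SVP for both levels; which barrier is the lower is said only for gaps over 1.0 kcal/mol; the kind of energy and the medium stay the same throughout: electronic energy, in the gas phase; a barrier means, for both members, the height above the separated molecules.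

At B3LYP-D3(BJ)/def2-SVP, the methyl member has a barrier of 10.9 kcal/mol and the methylsulfonyl member one of 12.8 kcal/mol: the two lie 1.9 kcal/mol apart, and the methyl member has the lower barrier.

The methyl member's barrier stands at 12.0 kcal/mol and the methylsulfonyl member's at 15.8 kcal/mol at B3LYP-D3(BJ)/def2-TZVP; the gap is 3.8 kcal/mol, and the lower barrier is the methyl member's.

Going from B3LYP-D3(BJ)/def2-SVP to B3LYP-D3(BJ)/def2-TZVP, the barrier of the methyl member moves by +1.1 kcal/mol, that of the methylsulfonyl member by +3.0 kcal/mol; taken as the methylsulfonyl member's barrier less the methyl member's, the gap is +1.9 kcal/mol at B3LYP-D3(BJ)/def2-SVP and +3.8 kcal/mol at B3LYP-D3(BJ)/def2-TZVP, a move of 1.9 kcal/mol.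

Taking the counted pairs of the class together, 551 pairs of 404 reactions, a gap moves by 0.5 kcal/mol in the median where a barrier moves by 1.8 kcal/mol (sizes alone), and by 1.0 kcal/mol or less in eight pairs of ten; the order that is called at B3LYP-D3(BJ)/def2-SVP, in 390 pairs, stands at B3LYP-D3(BJ)/def2-TZVP in 355, is turned round in none and is too close to call in 35; the count holds this pair too.

With a further pair of the class in view, carry the gap over from B3LYP-D3(BJ)/def2-SVP to B3LYP-D3(BJ)/def2-TZVP unchanged and allow 1.0 kcal/mol, which covers eight cases of ten; the barriers themselves move at least twice as far: 1.8 kcal/mol in the median against 0.5 kcal/mol; these numbers are on the change of level alone, not on how true either level is.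

The gap of this pair moves by 1.9 kcal/mol, which lies beyond the 1.0 kcal/mol of eight in ten; the pair's order holds: the methyl member has the lower barrier at B3LYP-D3(BJ)/def2-SVP and at B3LYP-D3(BJ)/def2-TZVP.

How often such an estimate holds was counted on some computed cases of the class; for further cases it may hold less often.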